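Which bonds change, and between which named atoms, in the step `COC(=O)C[N:7]=[C:10]=[N:2]C.C[C:5](=[O:8])[OH:6]>>COC(=O)C[NH:7]/[C:10](=[N:2]/C)[O:8][C:5](C)=[O:6]`?

The step drawn here, read from left to right, is an addition of a carboxylic acid to a carbodiimide over a ring of six, giving the O-acylisourea.

In the carbodiimide, C10 is the central carbon, with one double bond to N7 and another to N2. N2 bears a methyl group. N7 bears a methylene group, and that methylene carbon is bonded to the carbonyl carbon of a methyl ester. In the carboxylic acid, C5 bears a methyl group, a double bond to O8 and a single bond to O6, and H6 is bonded to O6. Both reactants are neutral. Two bonds form and one breaks. C10-O8 is the new carbon-oxygen bond: the oxygen that bonds to C10 is O8, the carbonyl oxygen as drawn, while O6, the hydroxyl oxygen as drawn, ends as the carbonyl oxygen of the product's acyl group. H6 passes from O6 to N7: O6-H6 breaks and N7-H6 forms. N7-C10 drops to a single bond. O8-C5 drops to a single bond, and C5-O6 rises to a double bond.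

No structure was relaxed in a solvent model: each such model acts on the gas-phase geometries as they are; each barrier stands above the separated molecules; the barriers told here are electronic energies, all at B3LYP-D3(BJ)/def2-SVP.

For this step the calculation gives a barrier of 2.1 kcal/mol in the gas phase and of 5.3 kcal/mol in a conductor-like polarizable continuum model of acetonitrile: the change of medium shifts the barrier by +3.2 kcal/mol.

Among the steps counted for the class, 31 in all, the same change of medium shifts the barrier by +4.1 kcal/mol in the median, and by +2.8 kcal/mol to +4.7 kcal/mol in eight of ten; this step, itself counted, lies within that span.

Should a further step of the class come up, add 4.1 kcal/mol to its barrier in the gas phase to estimate the one in the conductor-like model of acetonitrile; the margin on that is 1.3 kcal/mol, the span's greatest distance from the median; the margin is on the shift alone, not on how true the continuum model is.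

Worked through for this step, 2.1 kcal/mol plus 4.1 kcal/mol equals 6.2 kcal/mol; the calculation in the conductor-like model of acetonitrile gives 5.3 kcal/mol, a distance of 0.9 kcal/mol, inside the margin; without the 4.1 kcal/mol of the rule the gap is 3.2 kcal/mol. This step's gas-phase barrier is better taken from ωB97M-V/def2-TZVP, which on the same geometries gives 8.3 kcal/mol.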